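What has to happen to the bonds in `[F:8][C:2][F:4].CCC(=O)C(C)(C)[C:5]#[CH:3]>>CCC(=O)C(C)(C)[C:5]1=[CH:3][C:2]1([F:8])[F:4]`?

The bonds to be made are C2-C3 and C2-C5, both from the same carbon, and no bond is drawn as breaking. The step drawn here, read from left to right, is an addition of a singlet carbene to an alkyne (a cyclopropene forms). The carbene, `[F:8][C:2][F:4]`, is difluorocarbene: C2 carries F8 and F4 and has no other bond. The alkyne, `[CH:3]#[C:5]C(C)(C)C(=O)CC`, is terminal. Its C3 carries one hydrogen, and its C5 is joined to a carbon that bears two methyl groups and the carbonyl carbon of an ethyl ketone. C3-C5 is a triple bond in the alkyne and a double bond in the product, `CCC(=O)C(C)(C)[C:5]1=[CH:3][C:2]1([F:8])[F:4]`. That product holds a three-membered ring of C2, C3 and C5, a cyclopropene with two fluorine atoms on its saturated carbon C2.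

Nothing was optimised in a solvent model: the gas-phase geometries are kept, and the energy in such a model is computed on them as they are; one level serves throughout, B3LYP-D3(BJ)/def2-SVP, and the energies are electronic; the zero of every barrier is the separated molecules. For this step the calculation gives a barrier of 4.8 kcal/mol in a conductor-like polarizable continuum model of acetonitrile and of 2.8 kcal/mol in the SMD (solvation model based on density) continuum model of acetonitrile, a shift of -2.0 kcal/mol with the change of model. With 105 steps of this class counted, a median shift of -1.9 kcal/mol is found, and a span of -2.2 kcal/mol to -1.3 kcal/mol for eight of ten; this step is one of the counted; it lies within that span. Should a further step of the class come up, the class's rule gives that step's barrier in the SMD model of acetonitrile as the one in the conductor-like model of acetonitrile less 1.9 kcal/mol, in most cases within 0.6 kcal/mol, the farthest that the span runs from its median; such a margin leaves each model's own error aside. This step's barrier by the rule is 4.8 kcal/mol less 1.9 kcal/mol, which is 2.9 kcal/mol; computed in the SMD model of acetonitrile, the barrier is 2.8 kcal/mol, so that 0.1 kcal/mol lies between the two, inside the margin; without the 1.9 kcal/mol of the rule the gap is 2.0 kcal/mol.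

How often such an estimate holds was counted on some computed cases of the class; for further cases it may hold less often.

On the same geometries the more reliable ωB97M-V/def2-TZVP puts this step's gas-phase barrier 7.5 kcal/mol higher than B3LYP-D3(BJ)/def2-SVP does.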